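What happens to this ring in the step, and how high is its barrier?

Begin with the groups on the reacting atoms in the reaction as drawn, `CN(C)[c:8]1o[n:5][c:6](C)[cH:7]1>>CN(C)[C:8]12O[N:5]1[C:6](C)=[CH:7]2`. The reactant is an isoxazole, a five-membered aromatic ring of C8, the ring oxygen, N5, C6 and C7. C8 carries a dimethylamino group, C6 carries a methyl group, C7 carries one hydrogen, and N5 is bonded only to the ring oxygen and C6.

A carbon-nitrogen bond forms, an aromatic carbon-carbon bond becomes a double bond, an aromatic carbon-carbon bond becomes a single bond, an aromatic carbon-nitrogen bond becomes a single bond, an aromatic carbon-oxygen bond becomes a single bond and an aromatic nitrogen-oxygen bond becomes a single bond: this step and the other members of its class, steps that start from one molecule, taken from two public data sets and computed anew, share this pattern of bonds. Of a structure only the changing bonds, and which of them have an atom in common, decide on membership; 10 non-hydrogen atoms is the largest member's size.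

C8 and N5 are the two neighbours of the ring oxygen, and one molecule reacts here with itself: C8-N5 forms, a new bond between two atoms of the same ring. C8-C7 drops to a single bond, C6-N5 drops to a single bond, and C6-C7 rises to a double bond. The product is bicyclic: a three-membered ring of C8, N5 and the oxygen shares the new bond with a four-membered ring of C8, N5, C6 and C7. C8 now stands at the ring fusion with four single bonds, one of them to the dimethylamino nitrogen. N5 is the other fusion atom and bears three single bonds. The one double bond of the four-membered ring joins the methyl-bearing C6 to C7.

The two barriers are taken from the minimum at the reactant end of the path; one level serves throughout, B3LYP-D3(BJ)/def2-SVP, for geometries and harmonic frequencies too; free energies are for an ideal gas at 1 atm, 298.15 K; in this class one molecule passes through the saddle point. A Gibbs free energy of activation adds to the electronic barrier the changes in zero-point energy, thermal enthalpy and, times minus the temperature, entropy. This step's barrier is 79.2 kcal/mol in electronic energy and 76.7 kcal/mol in free energy: a correction of -2.5 kcal/mol. -3.5 kcal/mol is the median correction over 32 of the class's steps, and -4.0 kcal/mol to -2.4 kcal/mol holds four in five of them; the step told here lies inside that range. An estimate for a further step of the class: its electronic barrier with 3.5 kcal/mol taken off, give or take 1.1 kcal/mol; at least four counted steps in five bear that out. What the median correction gives here, 75.7 kcal/mol, misses the computed 76.7 kcal/mol by 1.0 kcal/mol: inside the margin.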